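Bonds to make and break, from the drawing: `FC(F)(F)[C:6]([C+](Cl)[CH:2]=[CH2:8])=[CH2:4]>>FC(F)(F)[C:6]1=C(Cl)[CH+:2][CH2:8][CH2:4]1`. C8-C4 forms, and it is the one new bond. No bond breaks as drawn. C8-C2 drops to a single bond. C6-C4 drops to a single bond. The bond between C6 and the carbon that carries the chlorine rises to a double bond. The trifluoromethyl group stays on C6. In the reactant the formal positive charge sits on the carbon that carries the chlorine; in the product it sits on C2. The product has a five-membered ring. As drawn, from left to right, this step is a 4 pi electrocyclic ring closure of a pentadienyl cation.

Now the open questions. How high is the saddle point on the way to that ring? Which kind of energy do I quote, and from which point do I count? I settle the terms now: energies are given in electronic energy at ωB97M-V/def2-TZVP//B3LYP-D3(BJ)/def2-SVP in the gas phase, unless something else is named, and a barrier is counted from the reactant at its lowest located minimum. In those terms the step faces a 12.0 kcal/mol barrier in electronic energy above the reactant at its lowest located minimum at ωB97M-V/def2-TZVP//B3LYP-D3(BJ)/def2-SVP in the gas phase. I take that as my base number and walk through the kinds of energy in turn.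

One kind on, I have an 11.4 kcal/mol barrier in electronic energy with zero-point energy above the reactant at its lowest located minimum at ωB97M-V/def2-TZVP//B3LYP-D3(BJ)/def2-SVP in the gas phase. The enthalpy of activation is the difference in enthalpy between the saddle point and the reactant, the heat taken up at constant pressure in reaching the saddle point. For this step I write down a 10.8 kcal/mol barrier in enthalpy above the reactant at its lowest located minimum at ωB97M-V/def2-TZVP//B3LYP-D3(BJ)/def2-SVP in the gas phase.

The harmonic treatment gives a 12.3 kcal/mol barrier in free energy (harmonic, 1 atm) above the reactant at its lowest located minimum at ωB97M-V/def2-TZVP//B3LYP-D3(BJ)/def2-SVP in the gas phase. Then I change the treatment of the low modes, and I get a 12.0 kcal/mol barrier in free energy (low modes after Grimme, 1 atm) above the reactant at its lowest located minimum at ωB97M-V/def2-TZVP//B3LYP-D3(BJ)/def2-SVP in the gas phase. Last among the kinds comes the standard state. With the harmonic treatment I have a 12.3 kcal/mol barrier in free energy (harmonic, 1 M) above the reactant at its lowest located minimum at ωB97M-V/def2-TZVP//B3LYP-D3(BJ)/def2-SVP in the gas phase. With the low modes after Grimme I have a 12.0 kcal/mol barrier in free energy (low modes after Grimme, 1 M) above the reactant at its lowest located minimum at ωB97M-V/def2-TZVP//B3LYP-D3(BJ)/def2-SVP in the gas phase.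

Now the starting point. Everything so far counts from the reactant at its lowest located minimum. The path itself begins at a minimum at its reactant end, and that is a starting point of its own. Counted from there, the step has a 9.8 kcal/mol barrier in electronic energy above the minimum at the reactant end of the path at ωB97M-V/def2-TZVP//B3LYP-D3(BJ)/def2-SVP in the gas phase.

Where does the step lead? It leads to `FC(F)(F)C1=C(Cl)[CH+]CC1`. The step has a reaction energy of -17.3 kcal/mol in electronic energy between the minima at the two ends of the path at ωB97M-V/def2-TZVP//B3LYP-D3(BJ)/def2-SVP in the gas phase. The step shows a reaction energy of -14.6 kcal/mol in electronic energy between the minima at the two ends of the path at B3LYP-D3(BJ)/def2-SVP in the gas phase.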